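`C[c:2]1[n:8][n:7](-c2ccccc2)[c:5](=O)[o:4]1`

A methyl group sits on C2 and a phenyl group on N7 of the ring in the starting material, as the reaction shows: `C[c:2]1[n:8][n:7](-c2ccccc2)[c:5](=O)[o:4]1>>C[C:2]#[N+:8][N-:7]c1ccccc1.O=[C:5]=[O:4]`. The step drawn here, read from left to right, is a loss of carbon dioxide from a 1,3,4-oxadiazol-2(3H)-one to a nitrile imine.

The ring has five atoms, and walking round it from the carbon that bears the methyl group gives C2, N8, N7, C5 and O4, then back to C2. C5 is the carbonyl carbon: it carries an oxygen outside the ring, unlabelled in the drawing, and has O4 on one side and N7 on the other. O4 is the ring oxygen, bonded to C2 and C5. N8 carries no substituent; its two neighbours are C2 and N7, and the ring's carbon-nitrogen double bond joins it to C2. No bond to the methyl group or the phenyl group changes in this step.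

Two ring bonds break: C2-O4 and N7-C5. These two bonds have no atom in common, and cutting both divides the ring into two fragments. One fragment holds C5, O4 and the carbonyl oxygen, and it leaves as carbon dioxide: C5-O4 rises to a double bond, and C5 now bears two double-bonded oxygens. The other fragment holds C2, N8 and N7 and becomes the open chain `C[C:2]#[N+:8][N-:7]c1ccccc1`. In this chain, C2-N8 is drawn as a triple bond, N8 bears a formal positive charge, and N7 bears a formal negative charge beside its phenyl group.

Geometries from B3LYP-D3(BJ)/def2-SVP; on them electronic energies in the gas phase, barriers from the reactant at its lowest located minimum. This step's barrier is 59.3 kcal/mol at M06-2X/def2-TZVP and 59.9 kcal/mol at ωB97M-V/def2-TZVP: it moves by +0.6 kcal/mol. Of its class 54 steps are computed alike: for them that move has a median of +0.7 kcal/mol, and eight of ten lie between +0.5 kcal/mol and +1.4 kcal/mol: this step lies inside that span. For a next step of this class computed alike: add the class's median to the barrier at M06-2X/def2-TZVP and allow for 0.7 kcal/mol: in eight of ten or more of these steps the sum lay that near the barrier at ωB97M-V/def2-TZVP. For this step too the sum came within the allowance: 60.0 kcal/mol, 0.1 kcal/mol from its barrier at ωB97M-V/def2-TZVP; with nothing added the two barriers lie 0.6 kcal/mol apart; this step is itself among the 54 steps counted.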